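`CC(C)/[CH:3]=[S+:2]/[O-:7].C[C:9]#[CH:4]>>CC(C)[C@H:3]1[S:2][O:7][C:9](C)=[CH:4]1`

`CC(C)/[CH:3]=[S+:2]/[O-:7].c1coc([C:9]#[CH:4])n1>>CC(C)[C@H:3]1[S:2][O:7][C:9](c2ncco2)=[CH:4]1`

The pair shown is made of two reactions of a single class: from left to right as drawn, a 1,3-dipolar cycloaddition of a sulfine (a thiocarbonyl oxide) to an alkyne each time.

Both reactions have the same sulfine on the left-hand side: an isopropyl group on C3, a double bond from C3 to S2, and O7 on S2, with a formal plus charge on S2 and a formal minus charge on O7. Its partner on that side is a terminal alkyne, with C4 as the end carbon bearing hydrogen and C9 as the inner carbon. In the methyl member this alkyne carries a methyl group on C9; in the oxazol-2-yl member it carries an oxazol-2-yl group there, joined through the ring carbon between the ring oxygen and the ring nitrogen. The right-hand side of each reaction is one molecule with a five-membered ring of C3, S2, O7, C9 and C4, and no formal charges. Two new bonds close that ring: C3-C4 and O7-C9. C3-S2 drops to a single bond, and the triple bond C4-C9 is a double bond on the right-hand side. No link between two atoms is gone entirely. The changed group sits directly on C9 on both sides, so it stands on an atom whose bonds change: on an alkyne carbon at the left, and at the right on the ring carbon that bears O7 and is doubly bonded to C4.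

Lower means further towards the negative; at 1.0 kcal/mol or less apart, two reaction energies are too close to call; a reaction energy is, for both members, the difference between the separate, relaxed molecules of the two sides, left-hand side subtracted from right-hand side; only the medium changes; the reaction energies stay electronic and at B3LYP-D3(BJ)/def2-SVP; structures are not part of the comparison: reactants and products are the gas-phase ones in both media.

The methyl member's reaction energy in the gas phase amounts to -66.8 kcal/mol, the oxazol-2-yl member's to -68.1 kcal/mol: a difference of 1.3 kcal/mol, and the oxazol-2-yl member lies lower.

In a conductor-like polarizable continuum model of acetonitrile, -61.4 kcal/mol is computed as the reaction energy of the methyl member, -62.9 kcal/mol as that of the oxazol-2-yl member: the oxazol-2-yl member is lower in reaction energy by 1.5 kcal/mol.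

Subtracting the methyl member's reaction energy from the oxazol-2-yl member's gives the energy of a formal exchange: the oxazol-2-yl member's reaction forwards, the methyl member's backwards.

From the gas phase to the conductor-like model of acetonitrile, +5.4 kcal/mol is the shift of the methyl member's reaction energy and +5.2 kcal/mol that of the oxazol-2-yl member's: the difference goes from -1.3 kcal/mol to -1.5 kcal/mol, a change of 0.2 kcal/mol.

From 461 reactions of this class 566 pairs were formed and counted: signs aside, the median is 4.7 kcal/mol for a reaction energy's shift and 0.5 kcal/mol for a difference's change, and 1.0 kcal/mol bounds the change in eight pairs out of ten; ranking is possible in the gas phase for 435 pairs: in the conductor-like model of acetonitrile the ranking comes out the same in 411, opposite in 1, too close to call in 23; this pair is part of that count.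

If a further pair from the class is to be judged, the difference in the gas phase serves as the estimate in the conductor-like model of acetonitrile, to within 1.0 kcal/mol eight times out of ten; the ranking is kept in 411 of 435 ranked pairs; one reaction energy alone shifts by 4.7 kcal/mol in the median, at least double the 0.5 kcal/mol of a difference; whether the continuum model is right in itself, these counts do not say.

In this pair the difference changes by 0.2 kcal/mol, within the rule's 1.0 kcal/mol; the ranking is the same both times: the oxazol-2-yl member lies lower in the gas phase and in the conductor-like model of acetonitrile.

How often such an estimate holds was counted on some computed cases of the class; for further cases it may hold less often.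

The def2-SVP basis is too small for the bonds of oxidised sulfur. The gas-phase reaction energies are better taken from ωB97M-V/def2-TZVP, which on the same geometries gives -54.2 kcal/mol for the methyl member and -55.7 kcal/mol for the oxazol-2-yl member.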